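Faced with `[O:2]([C@H:6]1[C@@H](NC(c2cc(Cc3ccc(cc3)-n3nccc3)c(cc2F)C)=O)CCO[CH2:8]1)[C:1](=[O:9])C>>[C:1](=[O:2])(C)[OH:9].n1(cccn1)-c1ccc(cc1)Cc1c(C)cc(c(c1)C(=O)N[C@@H]1[CH:6]=[CH:8]OCC1)F`, the forecaster thought first of a single cyclic event with no charged intermediate. As drawn, the step is a loss of acetic acid from an acetate. The reactant carries a ring of six atoms with one oxygen in it. O2 links the acetate to C6, C8 stands between C6 and the ring oxygen, and the other ring neighbour of C6 bears the amide nitrogen. In the drawn products, C6 and C8 share a double bond, C1-O2 has become a double bond and C1-O9 a single bond, and the former H8 sits on O9 of acetic acid.

The forecaster reasoned that the transition state would be strongly polarised in the gas phase. It reasoned that the carbon-oxygen bond at C6 would break well ahead of the proton transfer. It expected cationic character at C6 and an acetate-like leaving group. The forecaster judged that a secondary centre at C6 would help. It argued that the ring oxygen on C8 and the amide nitrogen on the other neighbouring carbon would both destabilise a developing cation and would raise the barrier somewhat. Partial relief should come from a slightly more acidic H8 and from conjugation of the new double bond with the oxygen lone pair. Bringing H8 to the same side as the acetate should cost the ring some distortion. The forecaster concluded that the barrier would lie somewhat above that of a simple secondary acetate. For the geometry, it expected O2-C6 to be greatly stretched because the ionisation would be advanced. It expected O9-H8 to be longer than a normal hydroxyl bond, with the proton between C8 and O9 and slightly closer to oxygen.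

Both energies and geometries were computed with OrbMol v2, a neural network potential. The potential imitates ωB97M-V in def2-TZVPD. A small network taught on like steps at the potential's target DFT level adjusted the electronic energies and left the geometries unchanged. Counting starts at the reactant-side minimum, with gas-phase electronic energy. For this step the calculation returns a barrier that comes to 54.4 kcal/mol. The blind forecast of 50.0 kcal/mol for the barrier lies 4.4 kcal/mol under the calculated value. Next comes a reaction energy of 6.8 kcal/mol between the path's two minima, with the products still together as one complex. One starting conformer underlies the barrier.

The structure of the saddle point can now be taken bond by bond. GFN2-xTB yielded the Wiberg bond orders. The three bonds that form or break show a bond order of 0.31 for O9-H8 at the saddle, a bond order of 0.26 for O2-C6 and a bond order of 0.49 for C8-H8. The carbon-oxygen bonds at C1 and the bond between C6 and C8 show a bond order of 1.44 for C1-O9, a bond order of 1.46 for C1-O2 and a bond order of 1.35 for C6-C8.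

The lengths complete the picture. At C8 the optimised structures have C8-H8 at 1.09 Å in the path's first minimum and C8-H8 at 1.28 Å at the transition state. On the acid side there is O9-H8 at 0.98 Å at the end of the path, set beside O9-H8 measuring 1.37 Å at the saddle point. The forecast of 1.27 Å for O9-H8 is 0.10 Å shorter than the calculated value. The guess that the proton would lie slightly closer to oxygen did not hold, as it is closer to C8 at the saddle. The carbon-oxygen bond at C6 appears with O2-C6 of length 1.44 Å at the reactant end of the path and O2-C6 at 2.09 Å in the transition structure. The guess of 2.20 Å for O2-C6 is 0.11 Å longer than the calculated value. Zero-point energy is not part of the electronic energies, while a hydrogen moves in this step. Not drawn is a hydrogen bond at the saddle point and at the end, from a hydrogen on nitrogen to O2.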